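`c1ccc([CH:8]=[N+:1]=[N-:3])cc1.C[C:5]#[C:9]CO`

Two bonds have to be made in this reaction, C8-C5 and N3-C9: `c1ccc([CH:8]=[N+:1]=[N-:3])cc1.C[C:5]#[C:9]CO>>C[C:5]1=[C:9](CO)[N:3]=[N:1][C@H:8]1c1ccccc1`. No bond has to be broken outright.

As drawn, from left to right, this step is a 1,3-dipolar cycloaddition of a diazo compound to an alkyne.

Start with the diazo compound on the left. C8 carries a hydrogen and a phenyl ring and is doubly bonded to N1. N1 carries a formal positive charge and is doubly bonded to N3, which carries a formal negative charge. The three atoms C8, N1 and N3 make an open chain, with N1 in the middle.

Now the alkyne. C5 and C9 are joined by a triple bond; C5 bears a methyl group and C9 a hydroxymethyl group. Neither of these two groups changes in the drawing.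

C8 has to meet C5, and N3 has to meet C9. The chain and the alkyne carbons are thus joined at both ends, so a ring of five atoms closes. Read round it as drawn: C8, N1, N3, C9, C5, and back to C8.

On the right, C8-N1 drops to a single bond, and C5-C9 stands as a double bond in the ring. N3-N1 is drawn double on both sides.

From here on, unless the sentence names something else, read every energy as electronic energy at B3LYP-D3(BJ)/def2-SVP in the gas phase and every barrier as measured from the complex of the two partners. Likewise, bond orders are Wiberg bond orders in the IAO basis.

Look at C8-C5 and N3-C9 on the climb. The point at 26% of the stretch of the path in which the bonds change has an electronic energy at B3LYP-D3(BJ)/def2-SVP in the gas phase of 22.4 kcal/mol above the complex of the two partners, with 2.33 Å for C8-C5 (bond order 0.22), 2.35 Å for N3-C9 (0.20).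

Where does the transition state lie? The transition state comes at 32% of the stretch of the path in which the bonds change.

How high does it stand? The calculation gives a 22.9 kcal/mol barrier at B3LYP-D3(BJ)/def2-SVP in the gas phase, in electronic energy, above the complex of the two partners. Beside it stands a 22.9 kcal/mol barrier at ωB97M-V/def2-TZVP//B3LYP-D3(BJ)/def2-SVP in the gas phase, in electronic energy, above the complex of the two partners.

How far have the bond changes come at the transition state? Judged by how far the bond changes have come at the transition state, 27% on average (under 40% early, over 60% late), the transition state is early; the per cent of the stretch says where it lies on the way, which is another measure.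

Along the path the bonds change in one stage.

Now turn back to C8-C5 and N3-C9, the two new bonds of the ring. The point at 74% of the stretch of the path in which the bonds change has an electronic energy at B3LYP-D3(BJ)/def2-SVP in the gas phase of 6.0 kcal/mol below the complex of the two partners, with 1.74 Å for C8-C5 (bond order 0.84), 1.85 Å for N3-C9 (0.76).

From the point at 74% of that stretch the energy has 34.1 kcal/mol yet to fall to the minimum at the product end of the path. For the step as a whole, the calculation finds a reaction energy of -40.1 kcal/mol at B3LYP-D3(BJ)/def2-SVP in the gas phase, in electronic energy, between the minima at the two ends of the path. This step's reaction energy is better taken from ωB97M-V/def2-TZVP, which on the same geometries gives -48.1 kcal/mol.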